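Which bonds have to be made and broken here, and between which labelled atoms? Read the reaction as drawn with me: `CO[c:2]1[cH:1][cH:4]c(=O)o[cH:9]1.CS[C:5]#[C:6]C>>CO[C:2]1=[CH:1][C@H:4]2C(=O)O[C@@H:9]1[C:5](SC)=[C:6]2C`. The step drawn here, read from left to right, is a Diels-Alder reaction of a 2-pyrone with an alkyne.

What is the molecule on the left? It is a six-membered ring of five carbons and one oxygen, with a carbonyl carbon bonded to that ring oxygen. Walk round the ring from the oxygen and you meet C9, C2, C1, C4 and then the carbonyl carbon. C9, C1 and C4 each bear one hydrogen, and C2 bears a methoxy group. So C4 is the ring carbon joined to the carbonyl carbon, and C9 is the ring carbon joined to the ring oxygen.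

And the partner? It is an alkyne with C5 and C6 as its triply bonded carbons. C5 bears a methylsulfanyl group, and C6 bears a methyl group.

Now for the bonds. Two bonds form: C4-C6 and C9-C5. The methyl-bearing alkyne carbon is joined to C4, and the sulfur-bearing one is joined to C9. Does any bond break outright? As drawn, none does: the other changes are changes of order. C4-C1 drops to a single bond, and so does C2-C9. C1-C2 rises to a double bond. C6-C5 drops to a double bond.

What is new in the product? C4 and C9 are now bridgeheads, each bonded to four neighbours, one of them a hydrogen. Three two-atom bridges link them: C1 and C2 with the methoxy group on C2, C5 and C6 with their sulfur and methyl groups, and the carbonyl carbon with the ring oxygen.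

Counted from the separated molecules: electronic energies, gas phase, geometries from B3LYP-D3(BJ)/def2-SVP throughout. From B3LYP-D3(BJ)/def2-SVP to ωB97M-V/def2-TZVP this step's barrier goes from 15.7 kcal/mol to 20.8 kcal/mol: by +5.1 kcal/mol. Among the 163 steps of its class computed alike the median move is +4.7 kcal/mol; between +4.0 kcal/mol and +7.1 kcal/mol lie eight of ten: this step lies inside that span. For a next step of this class computed alike: add the class's median to the barrier at B3LYP-D3(BJ)/def2-SVP and allow for 2.4 kcal/mol: in eight of ten or more of these steps the sum lay that near the barrier at ωB97M-V/def2-TZVP. For this step too the sum came within the allowance: 20.4 kcal/mol, 0.4 kcal/mol from its barrier at ωB97M-V/def2-TZVP; without the median added the miss is 5.1 kcal/mol; this step is one of the 163 steps counted.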